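The bonds to be made and broken carry the atom labels of `O=[C:6](O)[CH:2]1C[CH:4]1[NH2:8]>>C1[CH:2]=[CH:4]1.O=[C:6](O)[NH2:8]`. Sorted by what happens to the bonds, this step stands with steps that start from one molecule, from two public data sets, recomputed alike, in which likewise a carbon-nitrogen bond forms, a carbon-carbon bond breaks, a carbon-nitrogen bond breaks and a carbon-carbon single bond becomes a double bond. Membership goes by the changing bonds and by which of them share an atom, not by what else the molecule bears; the largest member has 10 non-hydrogen atoms.

The reactant is a cyclopropane with two substituents on neighbouring ring carbons. C2 bears one hydrogen and the carboxylic acid group, whose carbon is C6, with a carbonyl oxygen and a hydroxyl group on it. C4 bears one hydrogen and the amino group, whose nitrogen is N8, with two hydrogens on it. C2 and C4 are bonded to each other in the ring, and each is also bonded to the unlabelled methylene carbon of that ring. N8 and C6 share no bond in the reactant. The new bond is C6-N8, which joins the nitrogen to the carboxyl carbon. C2-C6 breaks, and C4-N8 breaks. C2-C4 rises to a double bond. At the saddle point the reacting atoms C2, C4, N8 and C6 form a ring of four atoms. Two molecules stand on the product side: cyclopropene, whose ring carries the new double bond between C2 and C4, each with its one hydrogen, and carbamic acid, in which C6 bears N8 beside its carbonyl oxygen and hydroxyl group.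

Both barriers are electronic energies in the gas phase, counted from the minimum at the reactant end of the path, on geometries from B3LYP-D3(BJ)/def2-SVP. Between B3LYP/def2-SVP and B3LYP-D3(BJ)/def2-SVP this step's barrier moves by -0.9 kcal/mol: from 82.5 kcal/mol to 81.6 kcal/mol. Eight of ten of the 419 steps of its class computed alike show a move between -1.5 kcal/mol and +0.1 kcal/mol, with a median of -0.5 kcal/mol: this step lies inside that span. The class's median move is small, -0.5 kcal/mol, so it is the allowance that counts; the barrier at B3LYP-D3(BJ)/def2-SVP of a next step computed alike is estimated by its barrier at B3LYP/def2-SVP with the class's median added, give or take 1.0 kcal/mol: in the class itself that held for eight of ten or more of the steps. This step's own barriers, 82.5 kcal/mol at B3LYP/def2-SVP and 81.6 kcal/mol at B3LYP-D3(BJ)/def2-SVP, differ by 0.9 kcal/mol; adding the median gives 82.0 kcal/mol and leaves 0.4 kcal/mol: within the allowance. This step is itself among the 419 steps counted.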